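Which bonds have to be made and broken in the step `C/[N:2]=[N+:7](\C)[N-:5]C(=O)C(F)(F)F.CCO[C:8]#[CH:4]>>CCO[C:8]1=[CH:4][N:5](C(=O)C(F)(F)F)[N:7](C)[N:2]1C`, and what margin does a further step of its class call for?

The step drawn here, read from left to right, is a 1,3-dipolar cycloaddition of an azimine to an alkyne.

Two bonds form and none breaks: N2-C8 joins the methyl-bearing end of the azimine to the ethoxy-bearing carbon of the alkyne, and N5-C4 joins the other end of the azimine, the one with the trifluoroacetyl group, to the alkyne carbon that carries hydrogen. N2-N7 drops to a single bond. C8-C4 is a triple bond in the alkyne and a double bond in the product.

The azimine is an open chain of three nitrogens in the sequence N2, N7, N5, with a double bond between N2 and N7. N2 and N7 each carry a methyl group. N7 bears the positive formal charge and N5 the negative one, and N5 is bonded to the carbonyl carbon of the trifluoroacetyl group. The alkyne is terminal: C4 carries its hydrogen, and C8 carries the ethoxy group through oxygen.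

The product is a single neutral molecule with a five-membered ring of three nitrogens and two carbons, running C8, C4, N5, N7, N2 and back to C8. Each ring nitrogen has three single bonds and no formal charge.

Electronic energies in the gas phase are used throughout; the two levels differ in how the energy is computed, not in the structures: the geometries are those of B3LYP-D3(BJ)/def2-SVP; by reaction energy is meant the difference between the separate, relaxed molecules of the two sides. At M06-2X/def2-TZVP this step's reaction energy is -66.4 kcal/mol; at ωB97M-V/def2-TZVP it is -69.2 kcal/mol: the reaction energy shifts by -2.8 kcal/mol. Over 413 counted steps of this class, the shift has a median of -2.8 kcal/mol, eight of ten from -3.7 kcal/mol to -1.8 kcal/mol; this step is among those counted and lies inside that span. With a further step of this class in hand, its reaction energy at M06-2X/def2-TZVP less 2.8 kcal/mol stands for the one at ωB97M-V/def2-TZVP, allowing 1.0 kcal/mol (how far that span reaches from its median); it is the shift's spread that the margin measures: how near either level comes to the true value is another matter. On this step -66.4 kcal/mol less 2.8 kcal/mol gives -69.2 kcal/mol, which is the value computed at ωB97M-V/def2-TZVP to the tenth.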